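`[Pd+:5](<-[P:6](C)(C)C)([C@@H:3](C(OC)=O)[CH2:4]c1c(O)cc2CCN[C@@H](c2c1)CCCC)<-[P:1](C)(C)C`

Our organic partner is a methyl ester whose carbon C3, next to the carbonyl, sits on Pd5, while the neighbouring C4 carries H4 and an aryl ring with a hydroxy group, fused to a six-membered nitrogen ring that bears a butyl chain: `[Pd+:5](<-[P:6](C)(C)C)([C@@H:3](C(OC)=O)[CH2:4]c1c(O)cc2CCN[C@@H](c2c1)CCCC)<-[P:1](C)(C)C>>[PdH+:5]<-1(<-[CH:4](=[CH:3]1C(OC)=O)c1cc2[C@H](NCCc2cc1O)CCCC)(<-[P:6](C)(C)C)<-[P:1](C)(C)C`. The step is the loss of a beta hydrogen from a cationic palladium alkyl to the metal. In the starting complex Pd5 bears two trimethylphosphine ligands, and the complex carries a single positive charge, and no counterion was included. The energies and coordinates stem from the neural network potential OrbMol v2. On the board we now mark what moves. As drawn, Pd5-H4 forms, and C4-H4 breaks; C4 joins Pd5 as part of the bound alkene. At the start H4 and C4 are held by Pd5 in an agostic contact, which the drawing omits.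

The blind forecast saw the structures, the kind of step and a remark on the starting form, and no number. The forecaster reasoned that the start was already an agostic cation, with the bond from C4 to H4 leaning into the open site, so no ligand had to leave and only a short slide of H4 remained, helped by a strongly electron-seeking metal. Two costs entered the account: the ester made the bond from C3 to the metal strong, almost enolate-like, and that bond had to weaken to a side-on hold, while the new hydride would end opposite P1, with two strong donors competing for one metal orbital. Some return came from the product alkene, conjugated with both the ester and the ring, from the weakened benzylic bond, and from the electron-rich ring, which could support positive character at C4. The forecaster therefore judged the step mildly uphill, with a barrier only a little above the product. The saddle point was taken to be late, with the hydride bond almost finished and the bond from C4 to H4 heavily stretched.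

How has H4 travelled? C4-H4 passes from 1.19 Å at the outset to 1.69 Å at the top, and at the top Pd5-H4 is 1.58 Å, at the finish 1.56 Å. The forecast of 1.55 Å for C4-H4 in the transition structure proved 0.14 Å too short, and the forecast of 1.60 Å for Pd5-H4 at the saddle point was 0.02 Å too long. Now we follow the metal and its carbons. Pd5-C4 goes from 2.34 Å at the outset to 2.31 Å at the top, and Pd5-C3 passes from 2.05 Å at the outset to 2.16 Å at the top and to 2.31 Å at the finish. C3-C4 is 1.50 Å at the outset, 1.41 Å at the top and 1.37 Å at the finish, and the angle C4-H4-Pd5 moves from 90° at the top to 70° at the finish. Next come the phosphines. Pd5-P1 goes from 2.27 Å through 2.35 Å at the top to 2.38 Å, and Pd5-P6 goes from 2.35 Å through 2.30 Å at the top to 2.25 Å. On Pd5, C3 lies opposite P6 at the start and the former H4 opposite P1 at the end; rearranged forms were left out. What does the alkene look like on the metal? The bound alkene ends with its two groups on opposite sides of the double bond. OrbMol v2 aims to copy ωB97M-V/def2-TZVPD, and a small network taught at this level on similar steps corrected the electronic energies. What does the climb cost? Numbers mean gas-phase electronic energy, counted from the starting minimum, unless noted. We find a saddle point 5.0 kcal/mol above the start in electronic energy. A single starting conformer stands behind the barrier. The guess for the barrier in electronic energy, 6.0 kcal/mol, ended up 1.0 kcal/mol too high. The end lies 2.5 kcal/mol above the start in electronic energy, and the forecast of 3.5 kcal/mol for end minus start in electronic energy lay 1.0 kcal/mol too high. In one direction, forward or back, the barrier is near the error of the method, and zero-point energy is missing from the electronic energies, and a hydrogen moves in this step. We also write down a barrier of 4.7 kcal/mol in free energy (298 K, one atmosphere, low modes treated after Grimme). In free energy at 298 K the end lies at 3.6 kcal/mol against the start. Thermal terms stem from the potential without the correction.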